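We begin with the ring of atoms in which the bonds change, and we draw the whole step on the board: `Fc1ccc([N:7]=[N+:5]=[N-:9])cc1.CCC[C:1]#[C:2]C>>CCC[c:1]1[n:9][n:5][n:7](-c2ccc(F)cc2)[c:2]1C`. At the saddle point N7, N5, N9, C1 and C2 form a ring of five atoms. As drawn, from left to right, this step is a 1,3-dipolar cycloaddition of an azide to an alkyne. On the left, N7 carries the fluorophenyl ring, N5 stands in the middle of the chain of three nitrogens with a formal plus charge, and N9 is the free end of that chain with a formal minus charge. In the partner, C2-C1 is drawn as the triple bond, C2 carries a methyl group and C1 carries a propyl chain. Reading across the arrow, N7-C2 forms and N9-C1 forms, and the two partners become one molecule.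

We locate the saddle point and the minima on both sides at B3LYP-D3(BJ)/def2-SVP in gas phase. Every other level on our board is a single point on those structures. Two questions stand open. How high is the barrier at the geometry's own level? And how far does each number differ when we take those structures to another level?

Unless something else is named, barriers are counted from the separated molecules and given in electronic energy, in the gas phase, at B3LYP-D3(BJ)/def2-SVP. The calculation gives a barrier of 15.0 kcal/mol at B3LYP-D3(BJ)/def2-SVP in the gas phase, in electronic energy, above the separated molecules. For the whole step, from left to right, we write down a -69.3 kcal/mol reaction energy at B3LYP-D3(BJ)/def2-SVP in the gas phase, in electronic energy, between the separate, relaxed molecules of the two sides.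

Now we take the levels one at a time. The next level keeps the functional and changes the basis set. What do we write for the saddle point now? We have a barrier of 13.3 kcal/mol at B3LYP-D3(BJ)/6-31G(d)//B3LYP-D3(BJ)/def2-SVP in the gas phase, in electronic energy, above the separated molecules. The whole step comes out as a -71.3 kcal/mol reaction energy at B3LYP-D3(BJ)/6-31G(d)//B3LYP-D3(BJ)/def2-SVP in the gas phase, in electronic energy, between the separate, relaxed molecules of the two sides. Set against B3LYP-D3(BJ)/def2-SVP, B3LYP-D3(BJ)/6-31G(d)//B3LYP-D3(BJ)/def2-SVP lowers the barrier, counted from the separated molecules, by 1.7 kcal/mol; both barriers are in electronic energy in the gas phase.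

The level after that keeps this basis set and changes the functional. What stands on the board for the same saddle point? Here the computed climb is a barrier of 20.0 kcal/mol at B3LYP/6-31G(d)//B3LYP-D3(BJ)/def2-SVP in the gas phase, in electronic energy, above the separated molecules. Beside it we note a -62.6 kcal/mol reaction energy at B3LYP/6-31G(d)//B3LYP-D3(BJ)/def2-SVP in the gas phase, in electronic energy, between the separate, relaxed molecules of the two sides. Set against B3LYP-D3(BJ)/def2-SVP, B3LYP/6-31G(d)//B3LYP-D3(BJ)/def2-SVP raises the barrier, counted from the separated molecules, by 5.0 kcal/mol; both barriers are in electronic energy in the gas phase.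

One level remains, and it changes both the functional and the basis set. What does it give for the two numbers? The calculation finds a barrier of 17.9 kcal/mol at PBE0-D3(BJ)/def2-TZVP//B3LYP-D3(BJ)/def2-SVP in the gas phase, in electronic energy, above the separated molecules. For the step as a whole we have a -72.4 kcal/mol reaction energy at PBE0-D3(BJ)/def2-TZVP//B3LYP-D3(BJ)/def2-SVP in the gas phase, in electronic energy, between the separate, relaxed molecules of the two sides. Set against B3LYP-D3(BJ)/def2-SVP, PBE0-D3(BJ)/def2-TZVP//B3LYP-D3(BJ)/def2-SVP raises the barrier, counted from the separated molecules, by 2.9 kcal/mol; both barriers are in electronic energy in the gas phase.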